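`F[C:2](=[CH2:5])/[C:8](c1ccccc1)=[CH:7]\[CH3:9]`

Here are the bonds you have to make and break, H9-C5 and H9-C9, in the reaction as drawn: `F[C:2](=[CH2:5])/[C:8](c1ccccc1)=[CH:7]\[CH3:9]>>F/[C:2]([CH3:5])=[C:8](\c1ccccc1)[CH:7]=[CH2:9]`. Start at the methyl carbon, C9, which holds H9 on the left. H9 breaks away from C9 and forms a new bond to C5, the methylene carbon at the far end of the chain. Count the chain: C9, C7, C8, C2, C5, five carbons in a row. The drawn double bonds move as well. C9-C7 rises to a double bond, and so does C8-C2. C7-C8 drops to a single bond, and so does C2-C5. The fluorine stays on C2 and the phenyl ring stays on C8.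

The step drawn here, read from left to right, is a [1,5]-sigmatropic hydrogen shift.

So how high is the barrier? And which barrier do you mean, given that one saddle point can carry several correct numbers? What happens to the number when you swap the kind of energy, and what happens when you swap the method on the same structures?

You need a convention to start with: unless the sentence names something else, read every energy as electronic energy at ωB97M-V/def2-TZVP on geometries from B3LYP-D3(BJ)/def2-SVP in the gas phase and every barrier as measured from the reactant at its lowest located minimum. This hydrogen shift then faces a barrier of 38.6 kcal/mol above the reactant at its lowest located minimum, in electronic energy at ωB97M-V/def2-TZVP//B3LYP-D3(BJ)/def2-SVP in the gas phase.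

Now walk through the kinds of energy, one at a time. Zero-point energy is the vibrational energy that a molecule keeps even in its lowest state. Bring that term in, and the step faces a barrier of 35.9 kcal/mol above the reactant at its lowest located minimum, in electronic energy with zero-point energy at ωB97M-V/def2-TZVP//B3LYP-D3(BJ)/def2-SVP in the gas phase. What about enthalpy? The calculation places the saddle point at a barrier of 35.2 kcal/mol above the reactant at its lowest located minimum, in enthalpy at ωB97M-V/def2-TZVP//B3LYP-D3(BJ)/def2-SVP in the gas phase. And free energy? With every vibration treated as harmonic, you have a barrier of 37.1 kcal/mol above the reactant at its lowest located minimum, in free energy (harmonic, 1 atm) at ωB97M-V/def2-TZVP//B3LYP-D3(BJ)/def2-SVP in the gas phase. Change the treatment of the low modes, and you have a barrier of 36.8 kcal/mol above the reactant at its lowest located minimum, in free energy (low modes after Grimme, 1 atm) at ωB97M-V/def2-TZVP//B3LYP-D3(BJ)/def2-SVP in the gas phase. What remains is the standard state. The harmonic treatment now gives a barrier of 37.1 kcal/mol above the reactant at its lowest located minimum, in free energy (harmonic, 1 M) at ωB97M-V/def2-TZVP//B3LYP-D3(BJ)/def2-SVP in the gas phase. The treatment of low modes you have just met gives a barrier of 36.8 kcal/mol above the reactant at its lowest located minimum, in free energy (low modes after Grimme, 1 M) at ωB97M-V/def2-TZVP//B3LYP-D3(BJ)/def2-SVP in the gas phase.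

Next, leave the atoms where they are and change the method. Keeping the structures of the saddle point and of the minima on both sides as B3LYP-D3(BJ)/def2-SVP gave them, the barrier in electronic energy above the reactant at its lowest located minimum in the gas phase is 35.2 kcal/mol at B3LYP-D3(BJ)/def2-SVP, 34.1 kcal/mol at PBE0-D3(BJ)/def2-TZVP, 38.2 kcal/mol at ωB97X-D/6-311+G(d,p), 38.0 kcal/mol at ωB97X-D/def2-TZVP and 38.6 kcal/mol at ωB97M-V/def2-TZVP.

How does each of these compare with the method that made the geometries? Take the three comparisons in turn. To begin with, in electronic energy in the gas phase, the change from B3LYP-D3(BJ)/def2-SVP to PBE0-D3(BJ)/def2-TZVP//B3LYP-D3(BJ)/def2-SVP lowers the barrier, counted from the reactant at its lowest located minimum, by 1.1 kcal/mol. Next, in electronic energy in the gas phase, the change from B3LYP-D3(BJ)/def2-SVP to ωB97X-D/6-311+G(d,p)//B3LYP-D3(BJ)/def2-SVP raises the barrier, counted from the reactant at its lowest located minimum, by 3.0 kcal/mol. Finally, in electronic energy in the gas phase, the change from B3LYP-D3(BJ)/def2-SVP to ωB97X-D/def2-TZVP//B3LYP-D3(BJ)/def2-SVP raises the barrier, counted from the reactant at its lowest located minimum, by 2.8 kcal/mol.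

Where does the step lead? The shift has a reaction energy that comes to 1.1 kcal/mol between the minima at the two ends of the path, in electronic energy at B3LYP-D3(BJ)/def2-SVP in the gas phase. It also has a reaction energy that comes to 1.2 kcal/mol between the minima at the two ends of the path, in electronic energy at ωB97M-V/def2-TZVP//B3LYP-D3(BJ)/def2-SVP in the gas phase.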